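On seeing `CCN1C[C@H]1CO` drawn next to its three fragments, the forecaster thought of a fragmentation in which everything goes in a single event. The forecaster pictured the ethyl group on nitrogen leaving as ethylene while two hydrogens pair up as dihydrogen. It reasoned that the hydrogen handed over would land on another hydrogen and not on a heavy atom.

The drawn structures make the bookkeeping plain. The whole change is `OC[C@H]1[N:7]([CH2:9][CH3:8])[CH2:3]1>>[CH2:8]=[CH2:9].[H][H].OC[C@H]1[N:7]=[CH:3]1`. The ethyl group hangs on the ring nitrogen N7 through C9, and its far carbon C8 carries H8. The ring carbon C3 carries H3. C8-H8 breaks, C3-H3 breaks and C9-N7 breaks, while H8-H3 forms. What remains is `[CH2:8]=[CH2:9]`, `[H][H]` and the three-membered ring `OC[C@@H]1[CH:3]=[N:7]1`. The six atoms involved can be traced round as a ring: H8, C8, C9, N7, C3, H3 and back to H8.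

The forecaster expected such a step to be very costly. It reasoned that pairing two hydrogens taken from two carbon-hydrogen bonds would pay back only weakly. The forecaster judged the bond from nitrogen to the ethyl carbon to be a strong one to give up. It thought that a double bond inside a three-membered ring would make the product side a poor place to arrive at. The forecaster held that the lone pair on the ring nitrogen could not help much. It expected the hydroxymethyl group on the other ring carbon to be a spectator. From all this the forecaster concluded that the transition state should be late. It expected the two hydrogens to be already close to their separation in free dihydrogen. It expected the ring carbon-hydrogen bond to be stretched substantially.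

Now the geometry. The starting molecule has C3-H3 at 1.10 Å at the reactant end of the path, C8-H8 at 1.10 Å and C9-N7 at 1.46 Å. At the saddle point the calculation gives lengths of 0.89 Å for H8-H3 and 1.62 Å for C8-H8 and 2.25 Å for C9-N7 and 1.59 Å for C3-H3 at the transition state. For scale, the finished dihydrogen has H8-H3 at 0.76 Å at the product end of the path.

How far has each bond gone by that point? A word on definitions: charges are IAO charges and bond orders are Wiberg bond orders in the IAO basis, at B3LYP-D3(BJ)/def2-SVP. By these measures H8-H3 has made 61% of its change in bond order at the transition state, and on average the four forming and breaking bonds stand at 69% of their change in bond order. For the three bonds being given up, at the transition state, C8-H8, C9-N7 and C3-H3 are about equally far along. The two new double bonds show up as a C8-C9 bond order of 1.64 at the transition state and an N7-C3 bond order of 1.56. The calculation also finds that the path has a single stage, with a synchronicity of 0.96 at the transition state.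

Then the cost. For the energies, what follows is electronic energy at ωB97M-V/def2-TZVP on geometries from B3LYP-D3(BJ)/def2-SVP in the gas phase wherever nothing else is named, with each barrier counted from the minimum at the reactant end of the path. The calculation gives a reaction energy of 64.5 kcal/mol in electronic energy between the minima at the two ends of the path at ωB97M-V/def2-TZVP//B3LYP-D3(BJ)/def2-SVP in the gas phase. For the climb itself, on this one geometry the barrier in electronic energy above the minimum at the reactant end of the path in the gas phase comes to 89.8 kcal/mol at B3LYP-D3(BJ)/def2-SVP, 94.4 kcal/mol at M06-2X/def2-TZVP and 94.6 kcal/mol at ωB97M-V/def2-TZVP.

That leaves the four guesses to be settled one at a time. On the climb, the blind forecast of 98.0 kcal/mol for the barrier in electronic energy above the minimum at the reactant end of the path at ωB97M-V/def2-TZVP//B3LYP-D3(BJ)/def2-SVP in the gas phase came out 3.4 kcal/mol too high. On the place of the saddle point along the path, the blind forecast that the transition state would be late holds: the transition state is late. On the two hydrogens, the blind forecast of 0.92 Å for H8-H3 at the transition state came out 0.03 Å too long, which counts as a hit. On the ring carbon and its hydrogen, the forecast of 1.50 Å for C3-H3 came out 0.09 Å too short, which counts as a hit.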